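`FC(F)(F)c1ccc([N:9]=[N+:3]=[N-:8])cc1.c1coc(C[C:2]#[CH:5])n1>>FC(F)(F)c1ccc(-[n:9]2[n:3][n:8][cH:5][c:2]2Cc2ncco2)cc1`

`N#CC[N:9]=[N+:3]=[N-:8].c1coc(C[C:2]#[CH:5])n1>>N#CC[n:9]1[n:3][n:8][cH:5][c:2]1Cc1ncco1`

Taken from left to right as drawn, each of the two reactions is a 1,3-dipolar cycloaddition of an azide to an alkyne.

The alkyne is the same in both reactions: a five-membered ring holding one oxygen and one nitrogen, joined through a methylene to C2, with C5 at the other end of the triple bond carrying a hydrogen. Each azide brings the chain N9, N3, N8, with the organic group on N9 and N8 as the free end. These two separate molecules stand on the left-hand side of each reaction, and one molecule stands on the right-hand side. That molecule holds a new five-membered ring with three nitrogens and two carbons. Its atoms run N9, N3, N8, C5, C2 and back to N9. In both members N9-C2 forms and N8-C5 forms, and no bond breaks. C2-C5, drawn as a triple bond on the left-hand side, is a bond of the new ring on the right-hand side, and so is N3-N8.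

The one thing changed from member to member is the group on N9. In the 4-(trifluoromethyl)phenyl member it is a benzene ring bound to N9 through one ring carbon, with the trifluoromethyl group on the opposite ring carbon. In the cyanomethyl member it is a methylene bound to N9 and carrying the cyano group. N9 takes one of the new bonds, so the group sits directly on an atom whose bonds change, on the left-hand side and on the right-hand side alike, where N9 is a ring nitrogen bonded to C2.

The reaction energies compared are electronic ones, for the gas phase; the same structures, those optimised at B3LYP-D3(BJ)/def2-SVP, are used at both levels; right-hand side less left-hand side, taken between the separate, relaxed molecules of the two sides: that is either member's reaction energy; a difference of 1.0 kcal/mol or less is too close to call; above that, the lower reaction energy is the more negative or less positive one.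

The reaction energies at B3LYP-D3(BJ)/def2-SVP are -73.2 kcal/mol (the 4-(trifluoromethyl)phenyl member) and -79.6 kcal/mol (the cyanomethyl member): a difference of 6.4 kcal/mol, and the cyanomethyl member lies lower.

The 4-(trifluoromethyl)phenyl member's reaction energy at B3LYP-D3(BJ)/def2-TZVP amounts to -64.7 kcal/mol, the cyanomethyl member's to -70.3 kcal/mol; the cyanomethyl member's reaction energy is the lower of the two, by 5.6 kcal/mol.

Subtracting the 4-(trifluoromethyl)phenyl member's reaction energy from the cyanomethyl member's gives the energy of a formal exchange: the cyanomethyl member's reaction forwards, the 4-(trifluoromethyl)phenyl member's backwards.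

The 4-(trifluoromethyl)phenyl member's reaction energy shifts by +8.5 kcal/mol between B3LYP-D3(BJ)/def2-SVP and B3LYP-D3(BJ)/def2-TZVP; the cyanomethyl member's shifts by +9.3 kcal/mol: the difference goes from -6.4 kcal/mol to -5.6 kcal/mol, a change of 0.8 kcal/mol.

From 504 reactions of this class 697 pairs were formed and counted: one reaction energy shifts by 8.3 kcal/mol and a pair's difference by 0.5 kcal/mol (median sizes); in eight pairs out of ten the difference changes by 0.9 kcal/mol at most; ranking is possible at B3LYP-D3(BJ)/def2-SVP for 438 pairs: at B3LYP-D3(BJ)/def2-TZVP the ranking comes out the same in 390, opposite in none, too close to call in 48; the pairs counted for the class include this pair.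

For a pair of the class that was not counted, the difference at B3LYP-D3(BJ)/def2-TZVP can be put equal to the one at B3LYP-D3(BJ)/def2-SVP, a rule that is off by 0.9 kcal/mol or less eight times out of ten; the ranking is kept in 390 of 438 ranked pairs; for a single reaction energy the median shift is 8.3 kcal/mol: at least twice a difference's 0.5 kcal/mol; the accuracy of either level is not what these counts test.

This pair's own difference changes by 0.8 kcal/mol between the two settings, within the rule's 0.9 kcal/mol; at B3LYP-D3(BJ)/def2-SVP as at B3LYP-D3(BJ)/def2-TZVP, the lower reaction energy belongs to the cyanomethyl member.

How often such an estimate holds was counted on some computed cases of the class; for further cases it may hold less often.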